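How high is the barrier for `C=[N:4][C:1](=C)[C:8](C)=[O:9]>>C=[N:4][C:8]1(C)[O:9][C:1]1=C`, and what does its transition state look like?

On seeing only these structures, a forecaster thought of a migration: N4 would pass from C1 to C8 and O9 would close onto C1.

Take a moment with the drawing before going on. In the reactant, C1 carries N4, a methylene end and C8, and C8 carries a methyl group and the carbonyl oxygen O9. N4 keeps its double bond to its own methylene end on both sides of the arrow. In the product, C1, C8 and O9 make up a three-membered ring, and C1 keeps its double bond to its methylene end. So C8-N4 and C1-O9 form, C1-N4 breaks, and C8-O9 drops to a single bond.

The forecaster reasoned that the reactant enjoyed conjugation across its methylene, imine and carbonyl groups. It reasoned that the product would give up that conjugation and carry a small ring with an exocyclic double bond. The forecaster concluded that the step would be strongly uphill. It inferred a late transition state that would resemble the product, with the bonds largely reorganised. The forecaster pictured N4 bridging C1 and C8 in that structure. It expected C1-N4 to be stretched but not completely broken, and it expected C1-O9 to be largely formed already. The forecaster argued that the methyl group on C8 and the methylene end on C1 should help but could not make up for the lost conjugation. It concluded that the barrier would have to pay for everything lost on the way.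

Now for the energies. Unless something else is named, an energy here is an electronic energy at M06-2X/def2-TZVP on geometries from B3LYP-D3(BJ)/def2-SVP in the gas phase, and a barrier is counted from the minimum at the reactant end of the path. Between reactant and product lies a 23.5 kcal/mol reaction energy in electronic energy between the minima at the two ends of the path at M06-2X/def2-TZVP//B3LYP-D3(BJ)/def2-SVP in the gas phase. The calculation gives a barrier of 95.1 kcal/mol in electronic energy above the minimum at the reactant end of the path at M06-2X/def2-TZVP//B3LYP-D3(BJ)/def2-SVP in the gas phase. The blind forecast of 58.0 kcal/mol for the barrier in electronic energy above the minimum at the reactant end of the path at M06-2X/def2-TZVP//B3LYP-D3(BJ)/def2-SVP in the gas phase lies 37.1 kcal/mol under the calculated value.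

Let us turn to the atoms at the top of that climb, beginning with the bond that breaks. The optimised structures have C1-N4 measuring 1.40 Å at the reactant end of the path and C1-N4 measuring 1.94 Å at the transition state. The forecast of 1.95 Å for C1-N4 is 0.01 Å longer than the calculated value and counts as a hit. Now the approach of the oxygen to C1, where the computed geometries have C1-O9 measuring 1.35 Å at the product end of the path and C1-O9 measuring 2.30 Å at the transition state. The forecast of 1.85 Å for C1-O9 is 0.45 Å shorter than the calculated value. The third distance belongs to the nitrogen and C8: here the path gives C8-N4 measuring 1.41 Å at the product end of the path and C8-N4 measuring 1.53 Å at the transition state.

To judge the progress of each bond, note that by bond order is meant the Wiberg bond order in the IAO basis, by charge the IAO charge, at B3LYP-D3(BJ)/def2-SVP. Two atoms are worth watching, the pair that closes the ring. The oxygen end shows a charge of -0.39 e on O9 at the reactant end of the path and a charge of -0.59 e on O9 at the transition state. The carbon end shows a charge of 0.06 e on C1 at the reactant end of the path and a charge of 0.21 e on C1 at the transition state.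

The three bonds that form or break appear as C8-N4 with a bond order of 0.78, C1-O9 with a bond order of 0.29 and C1-N4 with a bond order of 0.38. The old carbonyl bond appears as C8-O9 with a bond order of 1.28. Counted against where each bond starts and ends, C8-N4 stands at 73% of its change in bond order, and C1-N4 stands at 66% of its change in bond order. C1-O9 stands at 23% of its change in bond order. Along the path C1-N4 changes before C1-O9, and along the path the bonds change in one stage. On average the three forming and breaking bonds stand at 54% of their change in bond order at the transition state, with a synchronicity of 0.72 at the transition state. On the look of the saddle point as a whole, the blind forecast that the transition state would be late does not hold: this is a central transition state.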